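`[NH:3]=[CH2:9].O=C(O)[C:5]1([CH3:8])C=[CH:6]1`

Look at the ring of atoms in which the bonds change: C9, N3, H8, C8, C5 and C6, a ring of six reacting atoms at the saddle point. Where do they come from? The imine `[NH:3]=[CH2:9]` brings N3 and C9. The cyclopropene acid `O=C(O)[C:5]1([CH3:8])C=[CH:6]1` brings C5, which carries both the methyl group C8 and the acid group, and the ring carbon C6.

Now read the product, `O=C(O)[C:5](/C=[CH:6]\[CH2:9][NH2:3])=[CH2:8]`, against these two. C9-C6 forms and N3-H8 forms. C5-C6 breaks, so the three-membered ring opens, and C8-H8 breaks. C5-C8 rises to a double bond, and C9-N3 drops to a single bond. You end with an open chain that carries an amine at one end.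

The saddle point and the minima on both sides of it were optimised at B3LYP-D3(BJ)/def2-SVP; each other level is a single point on those structures. What is open? How high is the barrier at the level of the geometries? What do the other two levels give for it? And what does the dispersion term do?

You need a convention before any energy: what follows is electronic energy at B3LYP-D3(BJ)/def2-SVP in the gas phase wherever nothing else is named, with each barrier counted from the separated molecules. For the step as optimised, the calculation finds a 38.4 kcal/mol barrier in electronic energy above the separated molecules at B3LYP-D3(BJ)/def2-SVP in the gas phase. Leave the dispersion term out and you get a 44.7 kcal/mol barrier in electronic energy above the separated molecules at B3LYP/def2-SVP//B3LYP-D3(BJ)/def2-SVP in the gas phase. The third level yields a 50.9 kcal/mol barrier in electronic energy above the separated molecules at M06-2X/def2-TZVP//B3LYP-D3(BJ)/def2-SVP in the gas phase.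

Now the shifts. On the dispersion term: at B3LYP-D3(BJ)/def2-SVP, in electronic energy, the D3(BJ) dispersion term lowers the barrier, counted from the separated molecules, by 6.3 kcal/mol. And the third level against the level of the geometries? Going from B3LYP-D3(BJ)/def2-SVP to M06-2X/def2-TZVP//B3LYP-D3(BJ)/def2-SVP, in electronic energy in the gas phase, raises the barrier, counted from the separated molecules, by 12.5 kcal/mol.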